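Which groups sit on the reacting atoms can be read from the drawing of the step, `C[C:3](=[S:1])[O:2][c:5]1ccccc1-c1cccc(Cl)c1>>C[C:3]([S:1][c:5]1ccccc1-c1cccc(Cl)c1)=[O:2]`. In the reactant, `C[C:3](=[S:1])[O:2][c:5]1ccccc1-c1cccc(Cl)c1`, C3 carries a methyl group, a double bond to S1 and a single bond to O2. O2 has two neighbours, C3 and C5, and links C3 to a benzene ring; C5 is the ring carbon at that link and bears no hydrogen. S1 is bonded to C3 alone, and along the chain S1, C3, O2, C5 the sulfur stands three bonds from the aryl carbon. One ring carbon next to C5 bears a second benzene ring and the other bears hydrogen; the second ring holds a chlorine atom meta to the bond that joins the two rings. Reactant and product are isomers, and each is drawn with formal charges on none of its atoms. As drawn, from left to right, this step is a 1,3 shift of an aryl group from oxygen to sulfur in O-aryl thiono compounds. At C5, C5-S1 forms and C5-O2 breaks in the same step. The product, `C[C:3]([S:1][c:5]1ccccc1-c1cccc(Cl)c1)=[O:2]`, has S1 as the bridge between C3 and C5, with O2 now bonded to C3 alone. O2-C3 rises to a double bond, and C3-S1 drops to a single bond. Electronic energies in the gas phase, barriers from the reactant at its lowest located minimum; both levels on geometries from B3LYP-D3(BJ)/def2-SVP. This step's barrier reads 41.8 kcal/mol at B3LYP-D3(BJ)/def2-SVP and 40.0 kcal/mol at B3LYP-D3(BJ)/def2-TZVP, a move by -1.8 kcal/mol. Computed alike, 253 steps of its class show a median move of -2.3 kcal/mol; the middle eight tenths reach from -2.5 kcal/mol to -1.9 kcal/mol: this step lies over the upper end of that span. The barrier at B3LYP-D3(BJ)/def2-TZVP of a next step computed alike is estimated by its barrier at B3LYP-D3(BJ)/def2-SVP with the class's median added, give or take 0.4 kcal/mol: eight of ten or more of the steps counted came within the allowance. With nothing added this step's barrier at B3LYP-D3(BJ)/def2-SVP lies 1.8 kcal/mol from the one at B3LYP-D3(BJ)/def2-TZVP; the class's median brings it to 39.5 kcal/mol, which is 0.5 kcal/mol off: outside the allowance. This step is itself among the 253 steps counted.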